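What could the forecaster see, and what was hidden? It saw two drawn reactants, `[H]/[N:3]=[CH:8]\C(O)(O)O` and `O=[CH:5]O`, and one drawn product, `O=[C:5](O)[NH:3][CH2:8]C(O)(O)O`. It was told which bonds change. No energy, no length and no bond order of the calculation was shown to it.

What can anyone read off these drawings? In the reactants H5 sits on C5 of the acid, and N3 is doubly bonded to C8. In the product C5 is bonded to N3, and the former H5 sits on C8. C8-H5 forms, N3-C5 forms, and C5-H5 breaks. C8-N3 drops to a single bond. The reacting atoms C5, H5, C8 and N3 make a ring of four atoms at the transition state.

How did the forecaster get from there to a barrier? The forecaster reasoned that adding a sigma bond to a pi bond in a ring of this size is electronically unfavourable, so the barrier should be high. It reasoned that the formyl bond to H5 is strong and not acidic, and that H5 would get scant help from lone pairs because its new partner is a carbon. The forecaster thought that two things would ease the cost: hydride character of H5 toward an electrophilic C8, and attack of the nitrogen lone pair on C5. It also expected contacts between the hydroxyl groups and the acid to bring its figure down somewhat.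

What look did it give the saddle point? The forecaster judged the product to be the more stable side, but it reasoned that the size of the barrier and the demands of the ring should make the transition state central. It expected N3 to be fairly well engaged with C5. It expected C5-H5 to be considerably stretched, with H5 bridging between C5 and C8.

The RGD1 data set reports no path followed from this saddle point at a DFT level; it assigned the saddle point to this reaction with a trained classifier. The saddle point and the energies are the set's: electronic energies at B3LYP-D3/TZVP in the gas phase, each side as the set optimised it, each molecule on its own. Ours, at B3LYP-D3(BJ)/def2-SVP on the set's geometries, are the bond orders (Wiberg, IAO basis) and the IAO charges.

What has to be known about the geometry? The question is how close N3 stands to C5. The optimised saddle point has an N3-C5 distance of 1.55 Å at the transition state. On that distance: the forecast of 1.60 Å for N3-C5 came out 0.05 Å too long, which counts as a hit.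

And the bond that gives up H5? Here the structure shows a C5-H5 distance of 1.33 Å. The forecast of 1.45 Å for C5-H5 came out 0.12 Å too long, which counts as a hit. The other contact of H5 comes with a C8-H5 distance of 1.74 Å.

Lengths alone do not say how much bonding there is, which is a matter for the bond orders. The analysis assigns a bond order of 0.77 for N3-C5 and a bond order of 0.55 for C5-H5. For the new bond to hydrogen it assigns a bond order of 0.26 for C8-H5, and for the former double bond a bond order of 1.35 for C8-N3.

How far has each bond come, set against its reactant and product values? N3-C5 stands at 68% of its change in bond order at the transition state. C5-H5 stands at 38% of its change in bond order, and C8-H5 stands at 28% of its change in bond order. Set side by side, N3-C5 is further along than C8-H5 at the transition state, and at the transition state, N3-C5 is further along than C5-H5. Over all three, on average the three forming and breaking bonds stand at 45% of their change in bond order at the transition state. As to where the saddle point stands between the two sides, the blind forecast that the transition state would be central holds: the transition state is central.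

What do the two sides weigh against each other? The data set has a reaction energy of -43.7 kcal/mol. The way back from the carbamic acid faces a 110.2 kcal/mol reverse barrier above the product.

How high, finally, is the forward climb? The saddle point stands at a barrier of 66.5 kcal/mol above the separate reactants. Against that number, the blind forecast of 64.0 kcal/mol for the barrier came out 2.5 kcal/mol too low.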